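Here is the reaction as drawn, and I want you to read it from left to right: `[CH:2]#[N+:9][S-:4].O=C/[CH:3]=[CH:7]/c1ccco1>>O=C[C@H:3]1[CH:2]=[N:9][S:4][C@@H:7]1c1ccco1`. What sits on the reacting atoms? Take the nitrile sulfide, `[CH:2]#[N+:9][S-:4]`, three heavy atoms in a row. At one end stands C2, which bears one hydrogen and is joined to N9 by a triple bond. In the middle, N9 carries a formal positive charge, and at the other end S4 carries a formal negative charge. Now look at the partner, `O=C/[CH:3]=[CH:7]/c1ccco1`. A carbon-carbon double bond joins C3 and C7, and its two substituents are drawn trans across it. C3 bears one hydrogen and an aldehyde group, whose carbonyl carbon is bonded directly to C3. C7 bears one hydrogen and a furan ring, attached through the ring carbon next to the ring oxygen.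

As drawn, from left to right, this step is a 1,3-dipolar cycloaddition of a nitrile sulfide to an alkene.

Which bonds change? Two bonds form, C2-C3 and S4-C7. Which end of the nitrile sulfide goes to which alkene carbon? As drawn, its carbon end bonds to the carbon with the aldehyde group, and its sulfur end bonds to the carbon with the furan ring. C2-N9 is a triple bond on the left and a double bond on the right. C3-C7 drops to a single bond. And what is new in the product, `O=C[C@H:3]1[CH:2]=[N:9][S:4][C@@H:7]1c1ccco1`? It holds a five-membered ring, in which the sulfur stays bonded to the nitrogen. C2 now bears its hydrogen and a double bond to N9. C3 is a stereocentre with its hydrogen and aldehyde group, and C7 is a stereocentre with its hydrogen, its furan ring and S4. Neither N9 nor S4 carries a formal charge any more.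

In this class two molecules meet at the saddle point; level, geometries and harmonic frequencies: B3LYP-D3(BJ)/def2-SVP; ideal gases, 298.15 K, 1 atm each; barriers count from the separated molecules. The Gibbs free energy of activation is the electronic barrier plus the changes in zero-point energy and thermal enthalpy, plus the entropy term, which is minus the temperature times the change in entropy. The barrier goes from 2.2 kcal/mol in electronic energy to 13.9 kcal/mol in free energy: by +11.7 kcal/mol. By itself the entropy term is +11.4 kcal/mol: two molecules that moved freely are one unit at the saddle point, and that motion is now vibration. 491 reactions of the class are counted: their median correction is +13.3 kcal/mol, and four of five run from +12.2 kcal/mol to +14.8 kcal/mol; here it lies under that range. Among these reactions a correction of +13.3 kcal/mol brought the electronic barrier to the one in free energy, within a margin of 1.5 kcal/mol, in at least four cases in five. Here: 15.5 kcal/mol by the sum, 13.9 kcal/mol by the calculation: 1.6 kcal/mol apart, outside the margin.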